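What happens to the atoms in `N#CC[CH2:5][C:1]Cl>>N#CC/[CH:5]=[CH:1]\Cl`, and how high is the barrier for it? Let us start with what sits on the two reacting carbons as drawn. C1 carries a chlorine atom and is joined to C5, and these two neighbours are all it has: it bears no hydrogen. C5 is a methylene carbon with H5 and a second hydrogen on it, and its remaining neighbour is a further methylene carbon, which holds the cyano group. As drawn, from left to right, this step is a 1,2-shift of hydrogen in a singlet carbene. Look at the reactant `N#CC[CH2:5][C:1]Cl` as a whole: four carbons stand in a row, with the cyano carbon at one end of the chain and C1 at the other. Neither side of the reaction has a ring or a formal charge. Both sides contain the same atoms, with nothing joining and nothing leaving. Three bonds change, and all of them lie among C1, C5 and H5. The H5-C5 bond breaks. The H5-C1 bond forms. The C5-C1 bond rises to a double bond. The chlorine atom stays on C1, and the cyano group and the methylene carbon holding it are untouched in the drawing. The product `N#CC/[CH:5]=[CH:1]\Cl` is an alkene with a new double bond between C5 and C1: C1 now bears chlorine and the former H5, and C5 bears one hydrogen and the cyanomethyl group. Gas phase, electronic energies, barriers from the reactant at its lowest located minimum; the geometries come from B3LYP-D3(BJ)/def2-SVP. Between B3LYP-D3(BJ)/def2-SVP and ωB97M-V/def2-TZVP this step's barrier moves by -0.1 kcal/mol: from 10.5 kcal/mol to 10.4 kcal/mol. Eight of ten of the 117 steps of its class computed alike show a move between -0.7 kcal/mol and +2.2 kcal/mol, with a median of +0.8 kcal/mol: this step lies inside that span. Add the class's median to a barrier at B3LYP-D3(BJ)/def2-SVP: in eight of ten or more of these steps the sum lay within 1.5 kcal/mol of the barrier at ωB97M-V/def2-TZVP; on a next step of the class allow for as much. This step's own sum, 11.3 kcal/mol, misses its barrier at ωB97M-V/def2-TZVP by 0.9 kcal/mol: within the allowance; without the median added the miss is 0.1 kcal/mol; this step is one of the 117 steps counted.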